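In `Br[C@@H:8]1[CH2:2][C:9](c2ccccc2)=[N:1]1>>Br/[CH:8]=[N:1]/[C:9](c1ccccc1)=[CH2:2]`, C2-C8 breaks. No bond has to be made: no new pair of atoms gets connected. The step drawn here, read from left to right, is a four-electron ring opening of a 1-azetine. Start with the reactant. It is a four-membered ring with N1, C8, C2 and C9 in that order around it, and its one ring double bond is C9-N1. C9 carries a phenyl group and no hydrogen. C2 is a methylene carbon bonded to C9 and C8. C8 carries bromine and one hydrogen, and it is the one stereocentre of the molecule. N1 has no hydrogen and no substituent: its only neighbours are C9 and C8. Reactant and product are isomers, one molecule in and one molecule out, with no atom gained or lost. C2-C8 breaks, and the ring is gone. C2-C9 rises to a double bond, which leaves C2 as a terminal methylene. N1-C8 rises to a double bond; C8 keeps its bromine and its hydrogen but is no longer a stereocentre, and the drawing puts bromine and C9 on opposite sides of this bond. C9-N1 drops to a single bond, and N1 now links C8 and C9 in an open chain. The phenyl ring stays on C9, and none of its bonds is among those that change. On geometries from B3LYP-D3(BJ)/def2-SVP throughout: electronic energies in the gas phase, with barriers from the reactant at its lowest located minimum. 31.0 kcal/mol at B3LYP-D3(BJ)/def2-SVP, 30.2 kcal/mol at B3LYP-D3(BJ)/def2-TZVP: this step's barrier moves by -0.8 kcal/mol between the two. That move has a median of -1.3 kcal/mol in its class (328 steps computed alike) and runs from -1.7 kcal/mol to -0.7 kcal/mol in eight of ten: this step lies inside that span. For a next step of this class computed alike: add the class's median to the barrier at B3LYP-D3(BJ)/def2-SVP and allow for 0.6 kcal/mol: so near the sum came to the barrier at B3LYP-D3(BJ)/def2-TZVP in eight of ten or more of these steps. For this step too the sum came within the allowance: 29.7 kcal/mol, 0.5 kcal/mol from its barrier at B3LYP-D3(BJ)/def2-TZVP.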